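The structures as drawn set out the case: `C/[N+:2]([CH2-:9])=[CH:8]\C.C[C:4](CC#N)=[CH2:7]>>C[N:2]1[CH2:9][C@@:4](C)(CC#N)[CH2:7][C@H:8]1C`. The dipole `[CH2-:9]/[N+:2](C)=[CH:8]/C` has a methyl group on N2 and a second methyl group on C8, while its other end, C9, is a bare methylene. The alkene `[CH2:7]=[C:4](C)CC#N` has a bare methylene end at C7, and C4 bears a methyl group and a cyanomethyl group. Two bonds form, C8-C7 and C9-C4, and they close a five-membered ring that contains N2. The vinyl member keeps the same alkene and changes one group: in `C=C/[CH:8]=[N+:2](/[CH2-:9])C` a vinyl group stands on C8 in place of the methyl group. The changed group therefore sits directly on an atom that gains a bond.

The forecaster judged that the cyano group would give the alkene only mild activation. It reasoned that the filled orbital of the dipole would control the reaction by meeting the empty orbital of the alkene. A vinyl group on C8 should raise that filled orbital and should also stabilise the dipole by conjugation. The forecaster expected the cost of bending the conjugated end to outweigh the gain from the raised orbital. A methyl group would offer a weaker push but would have no delocalisation to lose. The forecaster concluded that the methyl member would have the lower barrier and estimated the gap between the two.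

Unless the sentence names something else, read every energy as electronic energy at ωB97M-V/def2-TZVP on geometries from B3LYP-D3(BJ)/def2-SVP in the gas phase and every barrier as measured from the separated molecules. On the order of the two members, the blind forecast that the methyl member would have the lower barrier holds: the barrier in electronic energy above the separated molecules at ωB97M-V/def2-TZVP//B3LYP-D3(BJ)/def2-SVP in the gas phase for the methyl member, -4.5 kcal/mol, is lower than that for the vinyl member, -0.8 kcal/mol. The blind forecast of 1.5 kcal/mol for the gap by which the methyl member would lie below the other, both barriers taken in electronic energy above the separated molecules at ωB97M-V/def2-TZVP//B3LYP-D3(BJ)/def2-SVP in the gas phase, came out 2.2 kcal/mol too small.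

In the calculation, the barrier in electronic energy above the separated molecules at ωB97M-V/def2-TZVP//B3LYP-D3(BJ)/def2-SVP in the gas phase of the methyl member lies 3.7 kcal/mol below that of the vinyl member. The same transition states also carry energies from the geometry optimisation: the barrier in electronic energy above the separated molecules at B3LYP-D3(BJ)/def2-SVP in the gas phase for the vinyl member, -3.5 kcal/mol, is higher than that for the methyl member, -7.9 kcal/mol. The step ends in `C[C@@H]1C[C@](C)(CC#N)CN1C` for the methyl member and in `C=C[C@H]1C[C@@](C)(CC#N)CN1C` for the vinyl member, and the reaction energy in electronic energy between the separate, relaxed molecules of the two sides at ωB97M-V/def2-TZVP//B3LYP-D3(BJ)/def2-SVP in the gas phase for the methyl member, -79.3 kcal/mol, is lower than that for the vinyl member, -71.0 kcal/mol.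

Now the transition states themselves. For these structures, the charges are IAO charges and the bond orders are of Wiberg's kind, in the IAO basis, at B3LYP-D3(BJ)/def2-SVP. The transition state is early in both members. The changed group stands on C8. The next bond to ask about is C8-C7. The two members are about the same in the share of its change in bond order that C8-C7 has made, the charge on C8, the charge on C7 and the charge on C4, all at the transition state. The remaining new bond, C9-C4, closes at the methylene end of the dipole. For this bond, the share of its change in bond order that C9-C4 has made at the transition state of the vinyl member, 28%, is larger than that at the transition state of the methyl member, 22%. Within the methyl member, C8-C7 and C9-C4 are about equally far along at the transition state of the methyl member. Within the vinyl member, C9-C4 and C8-C7 are about equally far along at the transition state of the vinyl member.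

C9 itself stands two bonds from C8, through N2. In the optimised structures, the charge on C9 at the transition state of the vinyl member, -0.28 e, is more positive than that at the transition state of the methyl member, -0.34 e. Does the charge on C9 at the transition state go along with the barrier here?

In this pair the lower barrier in electronic energy above the separated molecules at ωB97M-V/def2-TZVP//B3LYP-D3(BJ)/def2-SVP in the gas phase goes with the more negative charge on C9 at the transition state.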